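Student: In `[H]/[N:4]=[C:9](\N)ON.C[C:1](C)([NH2:2])[CH3:5]>>C[C:1](C)=[NH:2].NO[C:9](N)([NH2:4])[CH3:5]`, the bonds C5-C9 and H2-N4 have to be made and the bonds C1-C5 and N2-H2 have to be broken; how far is the barrier of such a step corrected, and which way?

Tutor: The steps classed with this one are steps that start from two molecules, taken from a public data set and computed anew; they share one pattern of bonds with it: a carbon-carbon bond forms, a hydrogen-nitrogen bond forms, a carbon-carbon bond breaks, a hydrogen-nitrogen bond breaks, a carbon-nitrogen single bond becomes a double bond and a carbon-nitrogen double bond becomes a single bond. The class takes in which changing bonds share an atom and leaves out all else in a structure; in size the members go up to 10 non-hydrogen atoms.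

Start with the two molecules. One of them, `C[C:1](C)([CH3:5])[NH2:2]`, is tert-butylamine: its quaternary carbon C1 carries three methyl groups and the amino nitrogen N2, and C5 is the carbon of one of those methyl groups. H2 is one of the two hydrogens on N2. The other molecule, `[H]/[N:4]=[C:9](\N)ON`, is built around C9, which carries a double bond to N4, an amino group and an aminooxy group attached through its oxygen. N4 bears one hydrogen. Neither molecule carries a formal charge as drawn.

The step takes the methyl group C5 off C1 and puts it on C9, and it takes H2 off N2 and puts it on N4. C1-N2 rises to a double bond, and C9-N4 drops to a single bond. At the saddle point the reacting atoms C1, N2, H2, N4, C9 and C5 form a ring of six atoms.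

What is new in the products is this: `C[C:1](C)=[NH:2]` is an imine whose carbon C1 bears two methyl groups and a double bond to N2, and N2 bears one hydrogen. In `[CH3:5][C:9](N)([NH2:4])ON`, C9 has four single bonds: to the methyl group C5, to N4, now an amino nitrogen with two hydrogens, to the amino group and to the oxygen of the aminooxy group.

One level throughout, B3LYP-D3(BJ)/def2-SVP, gas phase, geometries and harmonic frequencies included; in this class two molecules meet at the saddle point; each barrier is taken from the separated molecules. At absolute zero the vibrations still hold energy, the zero-point energy; its change up to the saddle point corrects the electronic barrier. This step's barrier: 73.2 kcal/mol in electronic energy, 71.0 kcal/mol with zero-point energy; the correction is -2.2 kcal/mol. The class is counted over 91 steps: their median correction is -1.6 kcal/mol, and four in five of them fall between -3.0 kcal/mol and -0.1 kcal/mol; the step told here lies inside that range. With only the electronic barrier of a further step in hand: take off 1.6 kcal/mol, keep 1.5 kcal/mol as margin; at least four of five counted steps lay inside. For this step the median correction gives 71.6 kcal/mol, the computed barrier 71.0 kcal/mol: a gap of 0.6 kcal/mol, inside the margin. B3LYP-D3(BJ)/def2-SVP puts this step's electronic barrier too low: on the same geometries ωB97M-V/def2-TZVP gives 84.2 kcal/mol.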